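How close can a forecast made from the structures alone come to the barrier and the transition state of this step?

Begin with what the forecaster could see and what it could not. It saw the drawn structures, the bonds that change, the level of theory, the medium and what was being asked. It could not see any number of the calculation. Keep the same drawing in front of you: `[F-:5].C[S@@+:4](Cc1ccc(F)cc1)[CH3:2]>>[F:5][CH3:2].C[S:4]Cc1ccc(F)cc1`. As drawn, from left to right, this step is a bimolecular nucleophilic substitution at an onium salt by an anion. Partner A is `[F-:5]`, which bears F5, and partner B is `C[S+:4]([CH3:2])Cc1ccc(F)cc1`, which bears C2 and S4.

Now read the drawing slowly. C2 is a methyl carbon bonded to S4, and S4 carries a formal positive charge. S4 also bears a second methyl group and a benzyl group whose ring has a fluorine on it. Two bonds change: F5-C2 forms and C2-S4 breaks. On the right of the arrow, F5 sits on the methyl carbon, and S4 is neutral and keeps its other two groups.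

From there the forecaster built its case. The forecaster reasoned that the positive sulfur would make an eager leaving group. It reasoned that the charge would simply be neutralised as the bond broke and that the step would be strongly exothermic. The forecaster concluded that the transition state should be early. It expected C2-S4 to be stretched only slightly and F5-C2 to be still long beside its final value. The forecaster argued that the neutralising of charge would be stabilising and that this should keep the barrier above the complex down.

Now let us walk along the computed path. The calculation locates a saddle point with a single imaginary frequency of 539i cm-1, and the path runs in one stage. The three reacting atoms there show an angle F5-C2-S4 of 179° at the transition state.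

Take the bond to sulfur, with C2-S4 measuring 1.81 Å at the reactant end of the path. The optimised structure has C2-S4 measuring 2.28 Å at the transition state. The forecast of 2.20 Å for C2-S4 turned out 0.08 Å too short, which counts as a hit.

Next comes the bond to fluorine, where the saddle point has F5-C2 measuring 1.95 Å. The forecast of 2.05 Å for F5-C2 turned out 0.10 Å too long, which counts as a hit. The path finishes with F5-C2 measuring 1.41 Å at the product end of the path.

Lengths alone leave open how far each bond has come, so we need a second measure. Here, by bond order is meant the Wiberg bond order in the IAO basis, by charge the IAO charge, at B3LYP-D3(BJ)/ma-def2-SVP (with p functions on hydrogen). The saddle point carries an F5-C2 bond order of 0.33 at the transition state and a C2-S4 bond order of 0.54. F5-C2 has covered 39% of the way to its product bond order, and C2-S4 has covered 46% of the way to its product bond order. On average the two forming and breaking bonds stand at 42% of their change in bond order, and the structure has a synchronicity of 0.91 at the transition state. The blind forecast that the transition state would be early does not hold: this is a central transition state.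

Look next at the motion and the electrons at that same point. Of the stretching of the two forming and breaking bonds in the imaginary mode, F5-C2 makes up 56%. Between the partners, partner A has given up 0.25 e of charge at the transition state, and partner B has taken up 0.25 e of charge at the transition state.

That leaves the energies, which we have saved for this stage on purpose. Note the convention: what follows is enthalpy at ωB97M-V/def2-TZVP on geometries from B3LYP-D3(BJ)/ma-def2-SVP (with p functions on hydrogen) in a conductor-like polarizable continuum model of acetonitrile, with each barrier counted from the complex of the two partners, wherever nothing else is named; the geometries were optimised in that medium too. Start with the frontier orbitals of the two partners. The gap from the HOMO of partner B to the LUMO of partner A at B3LYP-D3(BJ)/ma-def2-SVP (with p functions on hydrogen), 11.6 eV, is larger than the gap from the HOMO of partner A to the LUMO of partner B at B3LYP-D3(BJ)/ma-def2-SVP (with p functions on hydrogen), 5.8 eV. Then consider what it costs to bend the partners into shape. The electronic distortion energy of partner B at B3LYP-D3(BJ)/ma-def2-SVP (with p functions on hydrogen) in a conductor-like polarizable continuum model of acetonitrile, 25.4 kcal/mol, is larger than that of partner A, 0.0 kcal/mol. Against that cost stands an electronic interaction energy of -11.0 kcal/mol between the two distorted partners at the transition state at B3LYP-D3(BJ)/ma-def2-SVP (with p functions on hydrogen) in a conductor-like polarizable continuum model of acetonitrile. For the whole step, the calculation arrives at a reaction energy that comes to -17.1 kcal/mol between the minima at the two ends of the path, in enthalpy at ωB97M-V/def2-TZVP//B3LYP-D3(BJ)/ma-def2-SVP (with p functions on hydrogen) in a conductor-like polarizable continuum model of acetonitrile. The path also has a 14.3 kcal/mol barrier above the separated molecules, in electronic energy at B3LYP-D3(BJ)/ma-def2-SVP (with p functions on hydrogen) in a conductor-like polarizable continuum model of acetonitrile. Finally we reach the number your question began with, a 15.8 kcal/mol barrier above the complex of the two partners, in enthalpy at ωB97M-V/def2-TZVP//B3LYP-D3(BJ)/ma-def2-SVP (with p functions on hydrogen) in a conductor-like polarizable continuum model of acetonitrile. The blind forecast of 9.0 kcal/mol for the barrier in enthalpy above the complex of the two partners at ωB97M-V/def2-TZVP//B3LYP-D3(BJ)/ma-def2-SVP (with p functions on hydrogen) in a conductor-like polarizable continuum model of acetonitrile turned out 6.8 kcal/mol too low.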